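`Cl[C:5]([CH:9]=[C:6]=[O:2])=[O:3].C=C[CH:7]=[O:10]`

Let us start with what we can read off the board. In the chloro member a chlorine sits on C5, the carbon between O3 and C9, and C9 leads on to C6, which carries O2. The partner brings its aldehyde carbon C7 and oxygen O10. We write the reaction of the chloro member like this: `Cl[C:5]([CH:9]=[C:6]=[O:2])=[O:3].C=C[CH:7]=[O:10]>>C=C[C@@H:7]1[O:3][C:5](Cl)=[CH:9][C:6](=[O:2])[O:10]1`. In the trifluoromethyl member a trifluoromethyl group takes the place of the chlorine on C5, and `O=C=CC(=O)C(F)(F)F` meets the same partner.

Two bonds form, O3-C7 and C6-O10, and a ring of six atoms closes: C7, O3, C5, C9, C6, O10. C5-C9 rises to a double bond, and O3-C5, C6-C9 and C7-O10 each drop to a single bond. The varied group stands on C5, and C5 itself forms no new bond. C5 is bonded to O3, which takes one of the new bonds, and C6, which takes the other, lies two bonds away from C5.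

What does this swap do to the barrier? How far has each new bond come at the transition state, and where does the step end?

On the board from here on, the level is ωB97M-V/def2-TZVP//B3LYP-D3(BJ)/def2-SVP in the gas phase and the energies are given in electronic energy, unless something else is named; a barrier is counted from the separated molecules. For the barrier itself, in the calculation, going from the chloro member to the trifluoromethyl member lowers the barrier in electronic energy above the separated molecules at ωB97M-V/def2-TZVP//B3LYP-D3(BJ)/def2-SVP in the gas phase by 2.2 kcal/mol, from 4.3 kcal/mol to 2.1 kcal/mol.

Now we look at each transition state, and we need our measure of bonds: bond orders are Wiberg bond orders in the IAO basis and charges are IAO charges, at B3LYP-D3(BJ)/def2-SVP. Where do these saddle points sit on the path? The transition state is early in both members.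

The carbon with the varied group is bonded to O3. How far has O3-C7 come? The calculation finds that the share of its change in bond order that O3-C7 has made at the transition state of the trifluoromethyl member, 9%, is smaller than that at the transition state of the chloro member, 15%. Then we go round the ring to the other new bond, where the share of its change in bond order that C6-O10 has made at the transition state of the chloro member, 47%, is larger than that at the transition state of the trifluoromethyl member, 28%. Which of the two has come further in the chloro member? At the transition state of the chloro member, C6-O10 is further along than O3-C7.

O10 is the atom that C6 takes up. At that oxygen, the charge on O10 at the transition state of the chloro member, -0.31 e, is more positive than that at the transition state of the trifluoromethyl member, -0.35 e. Among the other reacting atoms, the two members are about the same in the charge on O3, the charge on C6 and the charge on C7, all at the transition state.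

Where does the step end? For the closed ring, the reaction energy in electronic energy between the separate, relaxed molecules of the two sides at ωB97M-V/def2-TZVP//B3LYP-D3(BJ)/def2-SVP in the gas phase for the chloro member, -18.3 kcal/mol, is higher than that for the trifluoromethyl member, -26.5 kcal/mol. One more look at the barrier: the barrier in electronic energy above the separated molecules at B3LYP-D3(BJ)/def2-SVP in the gas phase for the trifluoromethyl member, -3.4 kcal/mol, is lower than that for the chloro member, 0.1 kcal/mol.

Does the share of bond change that C6-O10 has made go along with the barrier in this pair?

In this pair the lower barrier in electronic energy above the separated molecules at ωB97M-V/def2-TZVP//B3LYP-D3(BJ)/def2-SVP in the gas phase goes with the smaller share of its change in bond order that C6-O10 has made at the transition state.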